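The diazo compound `CC(=O)[CH:2]=[N+:9]=[N-:8]` carries an acetyl group on C2, and `COC(=O)[CH:2]=[N+:9]=[N-:8]` carries a methoxycarbonyl group on the same atom. Both groups attach to C2 through a carbonyl carbon, and that carbon bears a methyl group in the acetyl member and a methoxy group in the methoxycarbonyl member. The partner in both reactions is the alkyne `[CH:3]#[C:4]C(C)C`, with an isopropyl group on C4 and hydrogen on C3. For the acetyl member the reaction is drawn as `CC(=O)[CH:2]=[N+:9]=[N-:8].CC(C)[C:4]#[CH:3]>>CC(=O)[C@@H:2]1[N:9]=[N:8][CH:3]=[C:4]1C(C)C`. C2-C4 and N8-C3 form, C2-N9 drops to a single bond, C3-C4 drops from a triple to a double bond, and a ring of five atoms closes. The one change stands on C2, an atom that gains a bond.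

From the structures one would expect the filled orbital of the diazo compound reaching into the empty orbital of the alkyne to decide the barrier. The forecaster reasoned that any carbonyl acceptor on C2 should pull density out of the dipole and weaken that interaction. The forecaster argued that the alkoxy oxygen of the ester should feed electron density back into its carbonyl carbon and blunt that pull. The forecaster concluded that the acetyl group would withdraw more strongly and leave its member with the higher barrier of the two. The forecaster guessed a size for the gap as well.

Read every energy as electronic energy at ωB97M-V/def2-TZVP on geometries from B3LYP-D3(BJ)/def2-SVP in the gas phase unless the sentence names something else, and every barrier as measured from the separated molecules. The blind forecast that the methoxycarbonyl member would have the lower barrier does not hold: the barrier in electronic energy above the separated molecules at ωB97M-V/def2-TZVP//B3LYP-D3(BJ)/def2-SVP in the gas phase for the acetyl member, 18.9 kcal/mol, is lower than that for the methoxycarbonyl member, 20.0 kcal/mol. On the size of the gap, the blind forecast of 1.5 kcal/mol for the gap by which the methoxycarbonyl member would lie below the other, both barriers taken in electronic energy above the separated molecules at ωB97M-V/def2-TZVP//B3LYP-D3(BJ)/def2-SVP in the gas phase, came out 2.6 kcal/mol too large. Set side by side, the barrier in electronic energy above the separated molecules at ωB97M-V/def2-TZVP//B3LYP-D3(BJ)/def2-SVP in the gas phase of the acetyl member lies 1.1 kcal/mol below that of the methoxycarbonyl member.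

The next bond to ask about is C2-C4, and N8-C3 is the one at the other end of the diazo unit. Bond orders are Wiberg bond orders in the IAO basis, at B3LYP-D3(BJ)/def2-SVP. The two members are about the same in the C2-C4 distance, the N8-C3 distance, the share of its change in bond order that C2-C4 has made and the share of its change in bond order that N8-C3 has made, all at the transition state. C2-C4 and N8-C3 are about equally far along at the transition state of the acetyl member, and at the transition state of the methoxycarbonyl member, C2-C4 and N8-C3 are about equally far along. Each transition state is s-trans, with the carbonyl oxygen of the group on C2 on the side of its bond to C2 away from C2-N9. The transition state is early in both members. At the end of the step, the reaction energy in electronic energy between the separate, relaxed molecules of the two sides at ωB97M-V/def2-TZVP//B3LYP-D3(BJ)/def2-SVP in the gas phase for the methoxycarbonyl member, -48.1 kcal/mol, is higher than that for the acetyl member, -49.6 kcal/mol. Turning back to the barriers, the barrier in electronic energy above the separated molecules at B3LYP-D3(BJ)/def2-SVP in the gas phase for the methoxycarbonyl member, 15.4 kcal/mol, and that for the acetyl member, 14.5 kcal/mol, are about the same.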